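The groups next to the reacting atoms can be read off the drawn reaction, `COC(=O)[N-:1][N+:7](C)=[CH2:9].Br[C:2]#[CH:4]>>COC(=O)[N:1]1[N:7](C)[CH2:9][CH:4]=[C:2]1Br`. In the first molecule, N1 carries a formal negative charge and bears a methyl ester group through its carbonyl carbon. Its neighbour N7 carries the formal positive charge, bears a methyl group and is double-bonded to C9, a methylene end with two hydrogens. The reacting ends of this three-atom chain are N1 and C9, with N7 between them. The second molecule is bromoethyne: C2 bears the bromine atom, C4 bears one hydrogen, and a triple bond joins these two carbons. Two bonds form. C9-C4 joins the methylene end to the hydrogen-bearing carbon of the alkyne, and N1-C2 joins the negatively charged nitrogen to the bromine-bearing carbon. C9-N7 drops to a single bond, and C4-C2 drops to a double bond. The product holds a new five-membered ring with two adjacent nitrogen atoms. In it, N1 and N7 have lost their formal charges, and C2 bears bromine and N1 at one end of the double bond.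

We have computed 42 reactions of this reaction's class ourselves and counted them into a card (a summary in numbers, counted over reactions of one class); as drawn, each of them is a 1,3-dipolar cycloaddition of an azomethine imine to an alkyne; these reactions all pair an azomethine imine with a terminal alkyne; the card takes, of each reaction, the path that bonds the substituted carbon of the alkyne to the nitrogen end of the dipole. A barrier counts from the separated molecules; all energies are electronic, at ωB97M-V/def2-TZVP//B3LYP-D3(BJ)/def2-SVP in the gas phase. With 9.9 kcal/mol as their median, eight of ten of the card's barriers fall between 4.4 kcal/mol and 13.3 kcal/mol. As an estimate for a member left out, the median of the others has a mean absolute error of 2.7 kcal/mol; for 43% of the members it lies within two kcal/mol. For this reaction the estimate, the median of the other members, is 10.0 kcal/mol. This reaction's barrier from the calculation itself is 9.5 kcal/mol. This reaction's barrier falls inside the span of eight of ten of the card's barriers. The estimate is 0.5 kcal/mol too high; this miss is smaller than the card's mean error, 2.7 kcal/mol. At the saddle point, eight of ten of the card's reactions show C9-C4 at 2.05 Å to 2.28 Å; estimate 2.15 Å, calculation 2.23 Å; eight of ten of the card's reactions show N1-C2 at 2.39 Å to 2.62 Å; estimate 2.50 Å, calculation 2.47 Å.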